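Exam question: which bonds have to be made and broken in `O=[C:7]=[CH:9]F.O=[C:6]=[CH:2]C(F)(F)F>>O=[C:7]1[C@@H:9](F)[C:6](=O)[C@@H:2]1C(F)(F)F`, and what stands at the reacting atoms of the two molecules?

The step drawn here, read from left to right, is a [2+2] cycloaddition of two ketenes to a cyclobutane-1,3-dione.

Two bonds have to be made, C9-C6 and C7-C2. No bond breaks outright. C9-C7, a double bond in one ketene, drops to a single bond, and C2-C6, a double bond in the other ketene, drops to a single bond. One reactant is fluoroketene, with C7 as its carbonyl carbon and the fluorine on C9. The other reactant is trifluoromethylketene, with C6 as its carbonyl carbon and the trifluoromethyl group on C2. Each new bond joins the carbonyl carbon of one ketene to the substituted carbon of the other: C9-C6 ties the fluorine-bearing carbon to the carbonyl carbon of trifluoromethylketene, and C7-C2 ties the carbonyl carbon of fluoroketene to the carbon with the trifluoromethyl group. The product is a single molecule with a four-membered ring and two ketone groups, and in its ring the ketone carbons C7 and C6 alternate with C9 and C2. C9 and C2 are stereocentres in the product as drawn, where each was a doubly bonded carbon in its ketene.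

In this class two molecules become one; geometries, harmonic frequencies and energies are all computed at B3LYP-D3(BJ)/def2-SVP in the gas phase; for both reaction energies the reactant side's energy is taken off the product side's: a difference between the separate, relaxed molecules of the two sides. The correction of this step is +3.5 kcal/mol: its reaction energy is -33.6 kcal/mol in electronic energy and -30.1 kcal/mol with zero-point energy. Joining two molecules into one turns part of their free motion into vibrations; each vibration holds zero-point energy even at absolute zero, and the product side carries more of that energy. Leaving the class aside and counting all 22,029 computed steps in which two molecules become one, none larger than 28 non-hydrogen atoms, the middle one of the corrections is +4.5 kcal/mol; four in five stay between +3.4 kcal/mol and +5.6 kcal/mol; where no class is known, add 4.5 kcal/mol to the electronic reaction energy and keep a margin of 1.1 kcal/mol. That margin comes from the classes counted, most of them cycloadditions, and holds less often outside them. +3.4 kcal/mol is the median correction of 52 counted steps of this one class; four in five of them lie from +3.2 kcal/mol to +3.7 kcal/mol; the step told here stands inside that range. The class's rule gives a further step's reaction energy with zero-point energy as its electronic reaction energy plus 3.4 kcal/mol, give or take 0.3 kcal/mol, as far as that range reaches from the median; a margin here is on the correction alone, not on the reaction energy's own accuracy. For this step the count of molecules alone leads to -29.1 kcal/mol, the calculation to -30.1 kcal/mol: a gap of 1.0 kcal/mol, inside the count's margin of 1.1 kcal/mol. Worked with the class's median, -33.6 kcal/mol plus 3.4 kcal/mol comes to -30.2 kcal/mol, 0.1 kcal/mol from the computed -30.1 kcal/mol, inside the class's margin of 0.3 kcal/mol; of the two the class's rule lands nearer.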